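The bonds first, on this gold step: `[Au+:2]<-1(<-[P](c2ccccc2-c2ccccc2)(C(C)(C)C)C(C)(C)C)<-[C:5](C[NH:1][C:7](C2=C(Nc3cccc(F)c3)C(c3ccccc3C2=[O:4])=O)=[O:6])#[CH:3]1>>[Au:2](<-[P](C(C)(C)C)(c1ccccc1-c1ccccc1)C(C)(C)C)/[CH:3]=[C:5]1/[O:6][C:7](=[NH+:1]C1)C1C(c2ccccc2C(C=1Nc1cc(ccc1)F)=O)=[O:4]`. In the drawing C5-O6 forms while Au2-C5 breaks. The step is the attack of an amide oxygen on an alkyne bound to gold. The ligands on Au2 at the start include a biphenylyl di-tert-butylphosphine. The other partner on Au2 is the alkyne C3-C5, held side-on, with a hydrogen on C3 and on C5 the methylene that leads to the amide nitrogen. Coordinates and energies were taken from the neural network potential OrbMol v2. The whole holds a single positive charge, with no counterion.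

The forecaster was given the drawing, the kind of step, the method and a note on the starting form, and no number. The forecaster reasoned that the large phosphine was a strong donor, which moderated gold's pull on the alkyne, and that its size did not block the reaction, as O6 attacked from the face opposite the metal. It took the alkyne to start slightly slipped, with gold nearer C3 than C5, which left C5 the electrophilic site, and it judged ring closure geometrically easy, as the short methylene-nitrogen tether placed O6 near the alkyne. It traced the barrier mainly to bending the alkyne, rotating the amide into the reactive conformation and giving up stabilising contacts at the start, among them a possible hydrogen bond from the anilino hydrogen to O6, even though conjugation with the electron-rich aminoquinone made O6 a good nucleophile. It counted the exchange of a weak alkyne pi bond for a carbon-oxygen sigma bond and a strong gold-vinyl bond in favour of an exothermic step, set against the charge localising on the protonated ring in the gas phase, with the quinone offering partial relief and H1 perhaps finding a quinone oxygen nearby. It pictured an early-to-middle saddle point, with C5-O6 still long and gold slid well toward C3, stretching Au2-C5.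

Now the calculation. C5-O6 is 2.11 Å at the transition state and 1.46 Å in the product form. For C5-O6 in the transition state the guess was 2.05 Å, 0.06 Å too short. Au2-C5 runs from 2.32 Å in the reactant form to 2.70 Å at the transition state and to 3.00 Å in the product form. On Au2-C5 at the saddle point the forecaster named 2.62 Å, which is 0.08 Å too short. In the reactant form Au2-C3 is 2.26 Å, at the saddle point 2.12 Å, in the product form 2.06 Å. C3-C5 passes from 1.22 Å through 1.25 Å in the transition structure to 1.31 Å. The angle Au2-C3-C5 is 78° in the reactant form, 104° in the transition structure and 124° in the product form. In the product drawing the new ring holds C5, O6, C7, the nitrogen and the methylene carbon. O6-C7 goes from 1.22 Å through 1.24 Å at the saddle point to 1.30 Å. OrbMol v2 approximates ωB97M-V/def2-TZVPD, and a small network taught at this level on similar steps corrected its electronic energies. H1 sits on the amide nitrogen and O4 is a carbonyl oxygen of the quinone ring. In the reactant form the distance H1···O4 is 1.8 Å, at the saddle point 1.9 Å, in the product form 1.9 Å. The measure is gas-phase electronic energy, from the starting form. The profile carries a 9.1 kcal/mol barrier and 16.6 kcal/mol for the reverse step. The barrier rests on a single initial conformer. The guess for the barrier, 11.0 kcal/mol, turned out 1.9 kcal/mol too high. The step ends 7.5 kcal/mol below its start. The forecast of -9.0 kcal/mol for the end minus the start came out 1.5 kcal/mol too low.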